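`[CuH:1]<-1(<-[CH2:4]=[CH:2]1[C@H](CCC(N1C[C@@H](CCC1)C(=O)OC)=O)N)(<-[P](C)(C)C)<-[P:3](C)(C)C`

Begin with what stays the same on both sides of the step: the amino group on the carbon next to C2, and the chain that runs from that carbon to an amide of a piperidine ring carrying a methyl ester. None of this takes part, and you can set it aside. Now look at the whole step.

`[CuH:1]<-1(<-[CH2:4]=[CH:2]1[C@H](CCC(N1C[C@@H](CCC1)C(=O)OC)=O)N)(<-[P](C)(C)C)<-[P:3](C)(C)C>>[Cu:1]([C@@H:2]([C@@H](N)CCC(N1C[C@H](C(OC)=O)CCC1)=O)[CH3:4])(<-[P](C)(C)C)<-[P:3](C)(C)C`

The step is the shift of a hydride from copper to the end carbon of a bound alkene. What sits on the metal? At the start Cu1 carries two trimethylphosphine ligands. Beside them you find the hydride H1 and the alkene C2-C4, held side-on, with C2 bearing the long chain and C4 standing as a bare methylene end.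

Which atoms move? By the drawing, C4-H1 forms, and Cu1-H1 and Cu1-C4 break. Read the end of the step: C2 hangs on Cu1 as an alkyl carbon and a stereocentre, and C4 has become a methyl group.

What does the drawing leave open? The direction of addition was set by the drawing and not found by the calculation, and the direction with Cu1 on C4 is not told here. Whether the hydride would take another group of the molecule first was not examined. And the electrons? The complex was taken as a singlet throughout. What about the neighbours of this step? The remaining steps of the cycle were left out.

Now turn to the shape and the energies. OrbMol v2 (a neural network potential) produced energies and coordinates; OrbMol v2 imitates ωB97M-V/def2-TZVPD, and a small network trained at that level on like steps corrected geometries and energies alike. Follow the travelling hydrogen first. C4-H1 moves from 1.59 Å at the transition state to 1.10 Å in the product form. Cu1-H1 goes from 1.60 Å in the reactant form to 1.64 Å at the saddle. What does the end carbon do? Cu1-C4 is 2.27 Å in the reactant form, 2.12 Å at the saddle and 2.98 Å in the product form. And the alkene itself? C2-C4 moves from 1.35 Å in the reactant form to 1.43 Å in the transition structure and to 1.53 Å in the product form. Where does the metal finish? In the product form Cu1-C2 is 2.02 Å. Cu1-P3 is 2.29 Å both at the saddle point and in the product form.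

Last, take the climb. The zero is the starting form, with gas-phase electronic energy. The path passes over a saddle point 13.0 kcal/mol above the start. The barrier belongs to one initial conformer. Where does the step finish? The step ends 15.0 kcal/mol below its start. The product form faces an activation barrier of 28.0 kcal/mol for the way back. What do these energies leave out? Zero-point energy is not part of the electronic energies, and a hydrogen moves in this step.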